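The bonds to make and break in `O=[N+]([O-])c1ccc(/[C:6]([CH3:9])=[CH:4]/[CH:3]=[O:5])cc1>>O=[N+]([O-])c1ccc([C:6](=[CH2:9])/[CH:4]=[CH:3]\[OH:5])cc1` are H9-O5, which forms, and H9-C9, which breaks. As drawn, from left to right, this step is a [1,5] sigmatropic shift of hydrogen from a methyl group, cis to the carbonyl group, to the oxygen of an enone or enal, giving a dienol. The reactant is an enal whose aldehyde carbon C3 bears O5 and one hydrogen and is joined by a single bond to C4. C4 bears one hydrogen and is double-bonded to C6. C6 carries two other groups: the methyl carbon C9, which holds H9 and two other hydrogens, and a benzene ring with a nitro group para to C6. The atoms C9, C6, C4, C3 and O5 form a chain of bonds, with H9 on the C9 end in the reactant and on the O5 end in the product. Along this chain, C9-C6 rises to a double bond, C6-C4 drops to a single bond, C4-C3 rises to a double bond and C3-O5 drops to a single bond. The product is a dienol: O5 is now a hydroxyl oxygen on C3, and C9 is a terminal methylene carbon with two hydrogens. The two barriers are taken from the reactant at its lowest located minimum; one level serves throughout, B3LYP-D3(BJ)/def2-SVP in the gas phase, for geometries and harmonic frequencies too; in this class one molecule passes through the saddle point. No vibration is ever at rest; what all of them keep at absolute zero is the zero-point energy, and its change enters the barrier. This step's barrier: 27.9 kcal/mol in electronic energy, 25.3 kcal/mol with zero-point energy; the correction is -2.6 kcal/mol. 225 steps counted for the class: a median correction of -2.6 kcal/mol, four in five between -2.8 kcal/mol and -2.5 kcal/mol; this step's correction lies inside that range. Once 2.6 kcal/mol was taken off, the electronic barrier came within the margin, 0.2 kcal/mol, of the barrier with zero-point energy in at least four of five counted steps; estimate a further step likewise. On this step the rule predicts 25.3 kcal/mol, the calculation finds 25.3 kcal/mol, 0.0 kcal/mol away, inside the margin.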